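`COc1cccc[c:6]1[O:4][C:3](SC)=[S:1]>>COc1cccc[c:6]1[S:1][C:3](SC)=[O:4]`

`CS[C:3](=[S:1])[O:4][c:6]1ccccc1C1OCCO1>>CS[C:3]([S:1][c:6]1ccccc1C1OCCO1)=[O:4]`

The pair shown is made of two reactions of a single class: each time, from left to right as drawn, a 1,3 shift of an aryl group from oxygen to sulfur in O-aryl thiono compounds.

The methoxy member and the 1,3-dioxolan-2-yl member share the same working end: a benzene ring joined at its carbon C6 to O4, then C3, which bears S1 and a methylsulfanyl group. The labels mean the same in both reactions. On the left-hand side of each stands the thiono compound: S1 is double-bonded to C3, and the ring is bound to oxygen. On the right-hand side stands an isomer with the ring bound to sulfur and O4 as the carbonyl oxygen on C3. The right-hand side has a new bond, C6-S1, and the bond C6-O4 is gone. O4-C3 rises to a double bond, and C3-S1 drops to a single bond.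

The one group changed from member to member is a substituent on the benzene ring. In the methoxy member it is a methoxy group, joined to the ring through its oxygen. In the 1,3-dioxolan-2-yl member it is a five-membered ring with two oxygens, joined to the benzene ring through the carbon between them. In both members, and on both sides, it sits on the ring carbon next to C6. That places it beside the ring position that carries O4 on the left-hand side and S1 on the right-hand side.

The structures of reactants and products were optimised once, at B3LYP-D3(BJ)/def2-SVP, and both levels use them; a reaction energy is, for both members, the difference between the reactant and the product, each at its lowest located minimum, left-hand side subtracted from right-hand side; reaction energies are ranked with their signs, the more negative being the lower, and not ranked at 1.0 kcal/mol or less apart; only the level changes; the reaction energies stay electronic and in the gas phase.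

At M06-2X/def2-TZVP the reaction energy of the methoxy member is -13.7 kcal/mol and that of the 1,3-dioxolan-2-yl member -12.4 kcal/mol: a difference of 1.3 kcal/mol, and the methoxy member lies lower.

At ωB97M-V/def2-TZVP the methoxy member shows a reaction energy of -15.3 kcal/mol, the 1,3-dioxolan-2-yl member one of -13.8 kcal/mol; the methoxy member's reaction energy is the lower of the two, by 1.5 kcal/mol.

The difference, the 1,3-dioxolan-2-yl member's reaction energy less the methoxy member's, is itself a reaction energy: that of a formal exchange, the 1,3-dioxolan-2-yl member's reaction run forwards and the methoxy member's run backwards.

The shifts from M06-2X/def2-TZVP to ωB97M-V/def2-TZVP are -1.6 kcal/mol (the methoxy member) and -1.4 kcal/mol (the 1,3-dioxolan-2-yl member); the difference reads +1.3 kcal/mol at M06-2X/def2-TZVP and +1.5 kcal/mol at ωB97M-V/def2-TZVP and so changes by 0.2 kcal/mol.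

For 160 counted pairs from 145 reactions of the class, a pair's difference changes by a median of 0.1 kcal/mol, against 1.3 kcal/mol for a reaction energy alone, both as sizes; in eight pairs out of ten the change is 0.2 kcal/mol or less; for the 52 pairs that can be ranked at M06-2X/def2-TZVP, the ranking at ωB97M-V/def2-TZVP is the same in 50, reversed in none and too close to call in 2; this pair was itself counted for the class.

If a pair is a new one of this class, take the difference at ωB97M-V/def2-TZVP to be its value at M06-2X/def2-TZVP: within 0.2 kcal/mol of that value eight times out of ten; in 50 of the 52 ranked pairs the lower member stays the same; single reaction energies are shifted at least twice as much, 1.3 kcal/mol against 0.1 kcal/mol in the median; whether either level is right in itself, these counts do not say.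

This pair's own difference changes by 0.2 kcal/mol between the two settings, within the rule's 0.2 kcal/mol; at M06-2X/def2-TZVP as at ωB97M-V/def2-TZVP, the lower reaction energy belongs to the methoxy member.

How often such an estimate holds was counted on some computed cases of the class; for further cases it may hold less often.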